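What has to be known first is what is drawn: `O=c1o[cH:9][cH:1][cH:8][cH:4]1.CC(=O)N[C:5](C)=[CH2:2]>>CC(=O)N[C@:5]1(C)[C@@H:9]2OC(=O)[C@@H:4]([CH:8]=[CH:1]2)[CH2:2]1`. The forecaster's first thought was that the ring carbons C9, C1, C8 and C4 would act as a conjugated diene locked in shape by the lactone. As drawn, from left to right, this step is a Diels-Alder reaction of a 2-pyrone with an alkene. Partner A is `O=c1[cH:4][cH:8][cH:1][cH:9]o1`, which bears C1, C4, C8 and C9, and partner B is `[CH2:2]=[C:5](C)NC(C)=O`, which bears C2 and C5. The drawing settles which bonds are new: C4-C2 and C9-C5 form. C2 is the methylene end of the alkene. C5 bears the methyl and acetamido groups, and C9 stands next to the ring oxygen.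

What can be reasoned from the structures alone? The forecaster reasoned that the lactone carbonyl would drain the diene and that the amide nitrogen would feed the alkene. It argued that this pairing should ease the reaction, but that the ring stabilisation given up would work against it. The forecaster inferred its barrier from that balance. It reasoned that C2 would carry the character delivered by the nitrogen and that C4-C2 should be the shorter of the new bonds at the saddle point. The forecaster assumed that the groups on C5 would hold C9-C5 back. It concluded that one developed bond and one trailing bond would place the transition state centrally along the path.

Each of those claims needs its number, and the height of the climb comes first. Unless something else is named, barriers are counted from the complex of the two partners and given in electronic energy, in the gas phase, at ωB97M-V/def2-TZVP//B3LYP-D3(BJ)/def2-SVP. What does it cost to bend the two partners into shape, and what comes back from their contact? The 24.0 kcal/mol of electronic energy to distort partner A, the 15.7 kcal/mol of electronic energy to distort partner B and the electronic interaction energy of -23.6 kcal/mol between them add up to the barrier of 16.1 kcal/mol in electronic energy above the separated molecules at B3LYP-D3(BJ)/def2-SVP in the gas phase. How high is the climb from the complex itself? In the calculation the step carries a 31.1 kcal/mol barrier in electronic energy above the complex of the two partners at ωB97M-V/def2-TZVP//B3LYP-D3(BJ)/def2-SVP in the gas phase. The blind forecast of 19.0 kcal/mol for the barrier in electronic energy above the complex of the two partners at ωB97M-V/def2-TZVP//B3LYP-D3(BJ)/def2-SVP in the gas phase was 12.1 kcal/mol too low. The other end of the path stands at a -18.8 kcal/mol reaction energy in electronic energy between the minima at the two ends of the path at ωB97M-V/def2-TZVP//B3LYP-D3(BJ)/def2-SVP in the gas phase.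

What, then, is the geometry at the saddle point? The optimised structure has C4-C2 measuring 2.10 Å at the transition state. The forecast of 2.15 Å for C4-C2 was 0.05 Å too long, which counts as a hit. On the side of the ring oxygen, the calculation shows C9-C5 measuring 2.27 Å. The forecast of 2.65 Å for C9-C5 was 0.38 Å too long. The reference for scale is C4-C2 measuring 1.56 Å at the product end of the path and C9-C5 measuring 1.57 Å.

Length is one measure, and bond order is another. The charges are IAO charges and the bond orders are of Wiberg's kind, in the IAO basis, at B3LYP-D3(BJ)/def2-SVP. The saddle point carries a C4-C2 bond order of 0.46 at the transition state and a C9-C5 bond order of 0.34. Within the ring of partner A stand a C8-C1 bond order of 1.50, a C4-C8 bond order of 1.31 and a C1-C9 bond order of 1.36. The old alkene bond of partner B stands at a C2-C5 bond order of 1.38.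

Which pair of frontier orbitals lies closest? The gap from the HOMO of partner B to the LUMO of partner A at B3LYP-D3(BJ)/def2-SVP, 4.2 eV, is smaller than the gap from the HOMO of partner A to the LUMO of partner B at B3LYP-D3(BJ)/def2-SVP, 6.6 eV. Has charge moved between the molecules by the saddle point? Partner B has given up 0.08 e of charge at the transition state.

One question remains: how far along the path does this structure stand? Here, C4-C2 has made 48% of its change in bond order at the transition state, and C9-C5 has made 37% of its change in bond order. The two forming bonds have made 42% of their change in bond order on average. The blind forecast that the transition state would be central holds: the saddle point is central.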